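Take the reaction as drawn and look at what sits on the reacting atoms: `c1cncc([N+:6]([CH-:1][CH:3]=[CH2:9])=[CH2:5])c1>>c1cncc([N:6]2[CH:1]=[CH:3][CH2:9][CH2:5]2)c1`. The step drawn here, read from left to right, is a 1,5-electrocyclisation of a C-vinyl azomethine ylide.

Start at N6, the nitrogen atom of the reacting chain. What does it carry? Three groups: a pyridine ring bonded through one of its carbons, the methylene carbon C5 joined by a double bond, and C1 joined by a single bond. The ring nitrogen of that pyridine stands one carbon along from the ring carbon bonded to N6, and the pyridine ring carries no other group. N6 has the formal positive charge. C1, its neighbour, has the formal negative charge, so the reactant is neutral overall. C1 bears one hydrogen and is bonded to C3. C3 also bears one hydrogen, and a double bond joins it to C9, the methylene end of the vinyl group. The chain therefore runs C5, N6, C1, C3, C9: five atoms in a row, with a methylene group at each end and only hydrogen on its carbons.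

Which bonds change? The two ends meet: C5-C9 forms, and it is the one new bond of the step. N6-C5 drops to a single bond. C3-C9 drops to a single bond as well. C1-C3 rises to a double bond. Nothing on the list of changes breaks.

What is new in the product? A ring of five atoms, closed by C5-C9, with its double bond between C1 and C3. C5 and C9 are now ring methylene groups, while C1 and C3 bear one hydrogen each. N6 still bears the pyridine ring, and the formal charges of the reactant are gone.

On geometries from B3LYP-D3(BJ)/def2-SVP throughout: electronic energies in the gas phase, with barriers from the reactant at its lowest located minimum. -1.5 kcal/mol: by so much this step's barrier moves from M06-2X/def2-TZVP, 8.8 kcal/mol, to ωB97M-V/def2-TZVP, 7.3 kcal/mol. The 93 steps of its class computed alike show -1.6 kcal/mol in the median for that change, eight of ten between -2.4 kcal/mol and -1.4 kcal/mol: this step lies inside that span. What to allow for on a next step of this class computed alike: 0.8 kcal/mol around the barrier at M06-2X/def2-TZVP with the class's median added, as in eight of ten or more of these steps. On this step itself 8.8 kcal/mol with the median added gives 7.2 kcal/mol, 0.1 kcal/mol from the 7.3 kcal/mol at ωB97M-V/def2-TZVP: within that allowance; with nothing added the two barriers lie 1.5 kcal/mol apart; this step is itself among the 93 steps counted.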